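The forecaster saw the two drawn structures, the list of bonds that change and the method to be used. It saw no energy, no length and no bond order from the calculation. The starting material is `[H]/N=[C:5](\C)[C@@H:7](C)[C:6](N)=[O:2]` and the product is `[H]/N=C(\C)O/C(N)=C\C`.

Reading the drawings is simple enough. In the starting material the imine carbon C5 is bonded to C7, the saturated carbon that carries a methyl group. C7 is also bonded to the amide carbon C6, and C6 carries the oxygen O2 and an amino group. In the product C5 hangs on O2. So C7-C5 breaks and C5-O2 forms. Alongside, C7-C6 rises to a double bond and C6-O2 drops to a single bond. The four reacting atoms C5, O2, C6 and C7 form a ring of four atoms at the transition state.

The forecaster reasoned that a shift of a carbon group through such a four-centre arrangement is electronically disfavoured and should cost a lot of energy. It thought that the amide oxygen would be a fair nucleophilic partner, because the amide nitrogen should push electron density onto it. It reasoned that the imine carbon would act as the electrophilic acceptor, so that the new bond should have some polar character. The forecaster judged that the methyl group and the amino group would help the new double bond somewhat. In the forecaster's view these helps should soften the cost only a little, since a carbon-carbon single bond would be given up and the amide carbonyl would be traded for a single bond to oxygen. For the geometry, the forecaster expected the four-membered arrangement to keep both partial bonds stretched, and it expected the breaking bond to be the longer of the two. The forecaster pictured both bonds as roughly midway in their change, and it guessed a central transition state.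

Now to the optimised saddle point, beginning with the new link to oxygen. The structure has C5-O2 at 1.71 Å at the transition state, against C5-O2 at 1.35 Å at the product end of the path. The blind forecast of 1.95 Å for C5-O2 at the transition state came out 0.24 Å too long. The bond that is given up starts with C7-C5 at 1.53 Å at the reactant end of the path, and the saddle point shows C7-C5 at 2.14 Å at the transition state. On this second distance, the forecast of 2.10 Å for C7-C5 came out 0.04 Å too short, which counts as a hit.

How far has each bond come at that point? A word on definitions: the charges are IAO charges and the bond orders are of Wiberg's kind, in the IAO basis, at B3LYP-D3(BJ)/def2-SVP. By that count C5-O2 has covered 49% of the way to its product bond order at the transition state, and C7-C5 has covered 62% of the way to its product bond order. For the pair, the two forming and breaking bonds have made 56% of their change in bond order on average. The path runs in one stage. As to where the saddle point sits along the way, the blind forecast that the transition state would be central holds: the transition state is central.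

That leaves the energy. The convention comes beforehand: unless something else is named, an energy here is an electronic energy at ωB97M-V/def2-TZVP on geometries from B3LYP-D3(BJ)/def2-SVP in the gas phase, and a barrier is counted from the minimum at the reactant end of the path. The product end comes with a reaction energy of 24.9 kcal/mol in electronic energy between the minima at the two ends of the path at ωB97M-V/def2-TZVP//B3LYP-D3(BJ)/def2-SVP in the gas phase. For the climb to the four-membered saddle point the calculation gives a barrier in electronic energy above the minimum at the reactant end of the path at ωB97M-V/def2-TZVP//B3LYP-D3(BJ)/def2-SVP in the gas phase that comes to 82.2 kcal/mol. The blind forecast of 55.0 kcal/mol for the barrier in electronic energy above the minimum at the reactant end of the path at ωB97M-V/def2-TZVP//B3LYP-D3(BJ)/def2-SVP in the gas phase came out 27.2 kcal/mol too low.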